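What did the forecaster have? The structures, the bonds that change, the level and the medium. It had no number of the calculation: no energy, no distance, no charge. I start from the same drawing: `CC(=O)O[CH2:1][C:7]1([S@:3](C)=[O:9])CCC1>>CC(=O)O[CH:1]=[C:7]1CCC1.C[S:3][OH:9]`.

The step drawn here, read from left to right, is a sulfoxide syn elimination.

I read the drawing slowly. The reactant holds a four-membered carbon ring. C7 is a ring carbon, and it is bonded to S3. S3 carries a methyl group and O9. The neighbouring carbon C1 carries the ester oxygen and H1. Two bonds break, H1-C1 and C7-S3. One bond forms, H1-O9. C1-C7 rises to a double bond, and S3-O9 drops to a single bond.

Now the forecaster's reasoning, step by step. The forecaster pictured O9 reaching back to take H1 in a single loop of electrons. The forecaster reasoned that the carbon-sulfur bond on a quaternary ring carbon would be relatively weak. It thought the new double bond would gain from being tertiary on that side. It also thought an alkene outside a four-membered ring would cost energy. The forecaster judged that the oxygen on C1 would acidify H1 only mildly. The forecaster expected the cyclic arrangement to cost entropy and angle. It guessed a value for the barrier from these opposing effects.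

The geometry came next for it. The forecaster reasoned that C7-S3 would stretch considerably because a quaternary carbon should tolerate partial positive character. It expected H1-C1 to be partly broken at the saddle point. The forecaster pictured a central transition state.

Now the calculation. I begin with H1-C1. The reactant has an H1-C1 distance of 1.10 Å at the reactant end of the path. The optimised saddle point has an H1-C1 distance of 1.34 Å at the transition state. The forecast of 1.35 Å for H1-C1 was 0.01 Å too long, which counts as a hit.

Then C7-S3. The reactant has a C7-S3 distance of 1.87 Å at the reactant end of the path. The saddle point has a C7-S3 distance of 2.54 Å at the transition state. The forecast of 2.30 Å for C7-S3 was 0.24 Å too short.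

What about the forming bond? The saddle point has an H1-O9 distance of 1.26 Å. The other end of the path has an H1-O9 distance of 0.98 Å at the product end of the path.

Lengths are done, so I move to bonding. The bond orders are of Wiberg's kind, in the IAO basis and the charges are IAO charges, at B3LYP-D3(BJ)/def2-SVP. At the saddle point I read a bond order of 0.43 for H1-O9 at the transition state, a bond order of 0.46 for H1-C1 and a bond order of 0.33 for C7-S3. The carbon pair that gains the double bond shows a bond order of 1.34 for C1-C7.

Where does the charge sit on the sulfur-oxygen unit? S3 carries 1.03 e on S3 at the reactant end of the path, and the saddle point gives it 0.57 e on S3 at the transition state. O9 carries -0.88 e on O9 at the reactant end of the path, and the saddle point gives it -0.69 e on O9 at the transition state.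

How far has each bond come? H1-O9 has covered 52% of the way to its product bond order. H1-C1 has covered 50% of the way to its product bond order. C7-S3 has covered 59% of the way to its product bond order. H1-O9 and H1-C1 are about equally far along at the transition state. On average the three forming and breaking bonds stand at 54% of their change in bond order at the transition state. The calculation also gives a synchronicity of 0.95 at the transition state. The path runs in one stage. The blind forecast that the transition state would be central holds: the saddle point is central.

Last question: how high is the climb? Unless the sentence names something else, read every energy as free energy (harmonic, 1 M) at ωB97M-V/def2-TZVP on geometries from B3LYP-D3(BJ)/def2-SVP in the gas phase and every barrier as measured from the minimum at the reactant end of the path. The two ends of the path come out with a reaction energy of 11.2 kcal/mol in free energy (harmonic, 1 M) between the minima at the two ends of the path at ωB97M-V/def2-TZVP//B3LYP-D3(BJ)/def2-SVP in the gas phase.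

Does the medium move the barrier? Going from the gas phase to the SMD (solvation model based on density) continuum model of acetonitrile at B3LYP-D3(BJ)/def2-SVP, in electronic energy, moves the barrier, counted from the reactant at its lowest located minimum, by 0.2 kcal/mol: the two values count as about the same. For the other solvent, going from the gas phase to the SMD (solvation model based on density) continuum model of toluene at B3LYP-D3(BJ)/def2-SVP, in electronic energy, moves the barrier, counted from the reactant at its lowest located minimum, by 0.3 kcal/mol: the two values count as about the same.

Now the barrier itself. Level after level on the same structures (the saddle point and the minima on both sides, from B3LYP-D3(BJ)/def2-SVP), the barrier in free energy (harmonic, 1 M) above the minimum at the reactant end of the path in the gas phase reads 22.5 kcal/mol at B3LYP-D3(BJ)/def2-SVP, 25.2 kcal/mol at B3LYP/6-31G(d), 29.3 kcal/mol at B3LYP-D3(BJ)/def2-TZVP, 33.8 kcal/mol at M06-2X/def2-TZVP and 35.0 kcal/mol at ωB97M-V/def2-TZVP. The blind forecast of 29.0 kcal/mol for the barrier in free energy (harmonic, 1 M) above the minimum at the reactant end of the path at ωB97M-V/def2-TZVP//B3LYP-D3(BJ)/def2-SVP in the gas phase was 6.0 kcal/mol too low.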